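In `CCOC(=O)[CH2:8][C:1](=O)[CH:7]=[N+:3]=[N-:9]>>CCOC(=O)[CH2:8][CH:7]=[C:1]=O.[N:3]#[N:9]`, one bond has to be made, C8-C7, and two have to be broken, C8-C1 and C7-N3. As drawn, from left to right, this step is a Wolff rearrangement. The reactant, `CCOC(=O)[CH2:8][C:1](=O)[CH:7]=[N+:3]=[N-:9]`, is an open chain with an ethyl ester at one end and a diazo group at the other. From the ester carbonyl carbon the chain runs through the methylene carbon C8 to the ketone carbon C1, and on to the diazo carbon C7. C1 bears the ketone oxygen and has C8 and C7 as its carbon neighbours. C7 bears one hydrogen and is doubly bonded to N3, which carries the formal positive charge. N3 is in turn doubly bonded to the terminal atom N9, which carries the formal negative charge. C8 bears two hydrogens and is bonded to the ester carbonyl carbon, and the ester group stands outside the list of changing bonds. At C8, the bond C8-C1 breaks and the new bond C8-C7 forms, and the ester-bearing methylene group keeps its two hydrogens. At the other end of the diazo group, C7-N3 breaks. N3 and N9 leave as dinitrogen, `N#N`, with a triple bond joining the two atoms and no formal charge on either. C1-C7 rises to a double bond. The organic product, `CCOC(=O)[CH2:8][CH:7]=[C:1]=O`, is a ketene: C1 now has double bonds to C7 and to its oxygen, and C7 bears C8 and one hydrogen. Gas phase, electronic energies, barriers from the reactant at its lowest located minimum; the geometries come from B3LYP-D3(BJ)/def2-SVP. Between B3LYP-D3(BJ)/def2-SVP and B3LYP-D3(BJ)/def2-TZVP this step's barrier moves by -6.6 kcal/mol: from 48.2 kcal/mol to 41.6 kcal/mol. In its class, 97 steps computed alike, the same change comes to -5.7 kcal/mol in the median and to between -6.3 kcal/mol and -4.9 kcal/mol in eight of ten: this step lies under the lower end of that span. The barrier at B3LYP-D3(BJ)/def2-SVP with the class's median added came within 0.8 kcal/mol of the barrier at B3LYP-D3(BJ)/def2-TZVP in eight of ten or more of these steps: allow for as much on a next step of the class. For this step the sum did not come within the allowance: 42.5 kcal/mol, 0.9 kcal/mol from its barrier at B3LYP-D3(BJ)/def2-TZVP.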